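`O=[C:5]1[CH2:9][CH:3]=[CH:1][C@H:2](C2CCCC2)[O:4]1>>O=[C:5]=[O:4].C1CCC(/[CH:2]=[CH:1]\[CH:3]=[CH2:9])C1`

`O=[C:5]1[CH2:9][CH:3]=[CH:1][C@@H:2](c2ccccc2Cl)[O:4]1>>O=[C:5]=[O:4].Clc1ccccc1/[CH:2]=[CH:1]\[CH:3]=[CH2:9]`

The two reactions drawn here belong to one class: read from left to right, each is a retro-hetero-Diels-Alder loss of carbon dioxide from a 3,6-dihydro-2-pyranone to a diene.

The single change between the two structures is the group on C2: the cyclopentyl member carries a cyclopentyl ring there, and the 2-chlorophenyl member carries a benzene ring with chlorine on the carbon next to the point of attachment. Each reactant is a six-membered cyclic ester with one double bond in the ring. Going round that ring from the carbonyl carbon C5, one meets the methylene carbon C9, the alkene carbons C3 and C1, the substituted carbon C2 and the ring oxygen O4, which closes back to C5. In both reactions the bonds C9-C5 and C2-O4 break, and the ring opens into two molecules. As drawn, C9-C3, C1-C2 and O4-C5 each rise to a double bond, while C3-C1 drops to a single bond. The varied group stands directly on a reacting atom: C2 is one end of the breaking bond C2-O4. The chlorine of the 2-chlorophenyl member stands on the group's ring, off the reacting atoms. One product in both reactions is carbon dioxide, built from C5, O4 and the carbonyl oxygen. The other is a diene, the chain C2, C1, C3, C9, with the varied group on its end carbon C2.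

One set of geometries, from B3LYP-D3(BJ)/def2-SVP, serves both kinds of energy, and the harmonic frequencies come from there too; which barrier is the lower is said only for gaps over 1.0 kcal/mol; a barrier means, for both members, the height above the reactant at its lowest located minimum; every barrier below is computed at B3LYP-D3(BJ)/def2-SVP in the gas phase; 298.15 K and 1 atm, ideal gas, are the conditions of the free energies.

In electronic energy, the cyclopentyl member has a barrier of 43.4 kcal/mol and the 2-chlorophenyl member one of 41.1 kcal/mol, a gap of 2.3 kcal/mol with the 2-chlorophenyl member as the lower.

In free energy one finds a barrier of 40.4 kcal/mol for the cyclopentyl member and of 39.1 kcal/mol for the 2-chlorophenyl member; the 2-chlorophenyl member's is the lower by 1.3 kcal/mol.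

The barriers move by -3.0 kcal/mol for the cyclopentyl member and by -2.0 kcal/mol for the 2-chlorophenyl member between electronic energy and free energy; the gap between the two, counted as the 2-chlorophenyl member's barrier less the cyclopentyl member's, changes from -2.3 kcal/mol to -1.3 kcal/mol, by 1.0 kcal/mol.

Among 387 counted pairs that 306 reactions of the class form, the sizes of the moves have these medians: 2.1 kcal/mol for a barrier, 0.5 kcal/mol for a gap; for eight of ten gaps the move is 1.1 kcal/mol or less; the order that is called in electronic energy, in 267 pairs, stands in free energy in 242, is turned round in 1 and is too close to call in 24; this pair is among those counted.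

When a further pair of the class is taken up, the gap in free energy is estimated as the gap in electronic energy, plus or minus 1.1 kcal/mol in eight cases of ten; a barrier by itself moves by 2.1 kcal/mol in the median, at least twice as far as a gap (0.5 kcal/mol); the 1.1 kcal/mol comes from the spread of the gaps' moves and holds nothing of the error of the harmonic treatment.

This pair's gap moves by 1.0 kcal/mol, within the 1.1 kcal/mol that eight of ten keep; the 2-chlorophenyl member has the lower barrier in electronic energy and in free energy alike: the order holds.

How often such an estimate holds was counted on some computed cases of the class; for further cases it may hold less often.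

Outside that comparison, on the same geometries, the more reliable ωB97M-V/def2-TZVP gives electronic barriers of 49.7 kcal/mol for the cyclopentyl member and 48.8 kcal/mol for the 2-chlorophenyl member. By those values the two barriers are too close to rank. In free energy, by the same corrections as above, they become 46.7 kcal/mol for the cyclopentyl member and 46.8 kcal/mol for the 2-chlorophenyl member, so there the two barriers are too close to rank.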